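`[CoH:1]<-1(<-[C-]#[O+])(<-[C-:2]#[O+])(<-[CH2:6]=[CH:5]1Cn1sc(=O)n(c1=O)Cc1ccccc1)<-[P:3](c1ccccc1)(c1ccccc1)c1ccccc1`

Our organic partner is an allyl group on one ring nitrogen of a thiadiazolidinedione, with a benzyl group on the other ring nitrogen, and it sits side-on on Co1 through C5 and C6. Here is the hydrido cobalt alkene complex going over to its cobalt alkyl: `[CoH:1]<-1(<-[C-]#[O+])(<-[C-:2]#[O+])(<-[CH2:6]=[CH:5]1Cn1sc(=O)n(c1=O)Cc1ccccc1)<-[P:3](c1ccccc1)(c1ccccc1)c1ccccc1>>[Co:1](<-[P:3](c1ccccc1)(c1ccccc1)c1ccccc1)([C@@H:5]([CH3:6])Cn1sc(n(Cc2ccccc2)c1=O)=O)(<-[C-]#[O+])<-[C-:2]#[O+]`. The ligands of Co1 at the start include triphenylphosphine and two carbon monoxide ligands. As drawn, the step is an insertion of an alkene into a cobalt-hydrogen bond that gives the branched alkyl. C6-H1 forms, and Co1-H1 and Co1-C6 pass into an agostic contact. Both energies and geometries are those of OrbMol v2, a neural network potential; OrbMol v2 was fitted to ωB97M-V/def2-TZVPD, and a small network trained at this level on similar steps corrected energies and geometries alike. All three points were treated as singlets.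

The forecaster was given the structures, the type of step, the method and a remark on the start, but no number. The forecaster counted a full shell of electrons at Co1 and reasoned that insertion traded the side-on hold for an unsaturated alkyl, gaining a strong carbon-hydrogen bond at the cost of the metal-hydrogen bond and the alkene's hold on the metal. It judged that the carbon monoxide ligands, by pulling electron density from the metal, made the hydride fairly easy to transfer, while the phosphine's donation partly offset them. It reasoned that the alkene first had to turn until C5 and C6 lay in the plane containing Co1 and H1, losing some back-donation as the substituted C5 moved past the phenyl groups on P3. It also judged that putting the metal on the more crowded C5 pushed the heterocyclic side arm toward the phosphine and added a little energy. It expected a modest barrier, as hydride migration is intrinsically easy, and reasoned that a weak agostic contact and dispersion eased the unsaturated product without saving it from ending slightly uphill. For the saddle point it expected a tight agostic-like arrangement, with H1 still near Co1, that bond only a little stretched, and the forming bond from C6 to H1 still long.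

Now we put the calculated step on the board. How tall is the hill we have to climb? Values are gas-phase electronic energy, counted from the starting form. We climb a barrier that comes to 6.4 kcal/mol from there. One starting conformer underlies the barrier. For the barrier the forecast came to 11.0 kcal/mol, 4.6 kcal/mol too high. And where do we land? Counted from the start, the final form is 2.9 kcal/mol lower. The forecast of 2.0 kcal/mol for end minus start came out 4.9 kcal/mol too high.

Next we follow the travelling hydrogen. C6-H1 is 1.66 Å at the top and 1.17 Å at the finish. For C6-H1 at the transition state the guess came to 1.72 Å, 0.06 Å too long. Co1-H1 measures 1.49 Å at the top, against 1.46 Å at the outset and 1.73 Å at the finish. For Co1-H1 at the saddle point the forecast came to 1.53 Å, 0.04 Å too long. Co1-C6 moves from 2.04 Å through 2.09 Å at the top to 2.19 Å. Let us sketch the triangle of these atoms on the board. The angle Co1-H1-C6 is 83° at the top. The drawing omits it, but at the end H1 and C6 are still held by Co1, an agostic contact.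

What is the alkene doing all this while? At the start the alkene lies across the line from Co1 to H1, and at the transition state it is still partly turned. C5-C6 is 1.40 Å at the outset, 1.41 Å at the top and 1.50 Å at the finish. Co1-C5 goes from 2.04 Å at the top to 1.95 Å at the finish. Now we glance at the remaining ligands on the metal. At the start P3 stands beside H1 on Co1, and at the end it still stands beside H1. Co1-P3 passes from 2.18 Å through 2.22 Å at the top to 2.26 Å. Co1-C2 is 1.81 Å at the outset, 1.77 Å at the top and 1.75 Å at the finish.

Before we wipe the board, we jot down the footnotes. Zero-point energy is left out of the electronic energies, and a hydrogen moves in this step. Forms with the ligands rearranged were not computed, and no other reactive group of the molecule was tested. The earlier and later steps of the cycle were left out. The calculation did not choose which carbon ends on cobalt; the drawing set it.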